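`CC/[CH:7]=[N+:2](/C)[CH2-:4].C[C:8]#[C:9]C=O`

The ring of atoms in which the bonds change has five members, C7, N2, C4, C9 and C8, and the reaction as drawn carries their labels: `CC/[CH:7]=[N+:2](/C)[CH2-:4].C[C:8]#[C:9]C=O>>CC[C@@H:7]1[N:2](C)[CH2:4][C:9](C=O)=[C:8]1C`. As drawn, from left to right, this step is a 1,3-dipolar cycloaddition of an azomethine ylide to an alkyne. The left side holds two molecules. The ylide `[CH2-:4]/[N+:2](C)=[CH:7]\CC` is an open chain of three atoms, C7, N2 and C4, with a double bond C7-N2, a formal positive charge on N2 and a formal negative charge on C4, which is a methylene end. An ethyl group stands on C7 and a methyl group on N2. The alkyne `C[C:8]#[C:9]C=O` has a triple bond C8-C9, with a methyl group on C8 and an aldehyde group on C9. The right side holds one molecule, `CC[C@H:7]1[C:8](C)=[C:9](C=O)[CH2:4][N:2]1C`, a neutral ring in which N2 is an amine nitrogen. Two bonds form: C7-C8 joins the ethyl-bearing end of the ylide to the methyl-bearing alkyne carbon, and C4-C9 joins the methylene end to the aldehyde-bearing alkyne carbon. C7-N2 drops to a single bond, and C8-C9 is a double bond on the product side. None of the drawn bonds breaks. C7 is a stereocentre in the product, drawn with one configuration. A reaction energy here is the product side's energy less the reactant side's, taken between the separate, relaxed molecules of the two sides; in this class two molecules become one; the level is B3LYP-D3(BJ)/def2-SVP in the gas phase, for geometries and harmonic frequencies too. A correction of +5.7 kcal/mol leads from this step's reaction energy of -89.1 kcal/mol in electronic energy to -83.4 kcal/mol with zero-point energy. The correction is a change in zero-point energy, the energy that every vibration keeps even at absolute zero: one molecule made from two has more vibrations than the two had together. Over 22,029 computed steps of every class in which two molecules become one (up to 28 non-hydrogen atoms), the median of the corrections is +4.5 kcal/mol and four in five fall between +3.4 kcal/mol and +5.6 kcal/mol; for a similar step of a class not counted here: add 4.5 kcal/mol to its electronic reaction energy; margin 1.1 kcal/mol. That margin comes from the classes counted, most of them cycloadditions, and holds less often outside them. For the 482 steps counted in this class alone the correction has a median of +4.8 kcal/mol and spans +4.2 kcal/mol to +5.8 kcal/mol in four cases of five; this step's own correction lies inside that range. For a further step of the class: add 4.8 kcal/mol to its electronic reaction energy to obtain the one with zero-point energy; margin 1.0 kcal/mol, as far as that range reaches from the median; the margins told here describe the correction's spread, not the reaction energy's accuracy. The coarser rule, worked on this step, gives -84.6 kcal/mol where the calculation has -83.4 kcal/mol: 1.2 kcal/mol apart, outside the coarser rule's margin of 1.1 kcal/mol. Worked with the class's median, -89.1 kcal/mol plus 4.8 kcal/mol comes to -84.3 kcal/mol, 0.9 kcal/mol from the computed -83.4 kcal/mol, inside the class's margin of 1.0 kcal/mol; on this step the class's rule is the closer of the two.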